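Question: for the step `ClC=[C:5]=[O:2].C[C:1](C)=[C:7]=O>>C[C:1]1(C)/[C:5](=C/Cl)[O:2][C:7]1=O`, what barrier and what reaction energy do the five levels at hand give, and how far does each barrier stand from that of the level used for the optimisation?

Two bonds have to form, C1-C5 and C7-O2. C1-C7 drops to a single bond, and C5-O2 drops to a single bond. C1 carries the two methyl groups, C5 stays double-bonded to the carbon that bears the chlorine, and C7 keeps its own oxygen as a carbonyl group. The drawn product therefore has a four-membered ring of C1, C5, O2 and C7. As drawn, from left to right, this step is a [2+2] cycloaddition of two ketenes to a 4-alkylidene beta-lactone (the diketene type).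

The saddle point and the minima on both sides were optimised at B3LYP-D3(BJ)/def2-SVP, and each other level is a single point on those structures. Two questions are open for every level: how high does the saddle point stand above the two ketenes, and what is the energy of the whole step? Barriers are counted from the separated molecules; unless something else is named they are given in electronic energy, in the gas phase, at B3LYP-D3(BJ)/def2-SVP.

The answer starts with the level of the optimisation itself. On the way from the two ketenes to the saddle point, the calculation finds a barrier in electronic energy above the separated molecules at B3LYP-D3(BJ)/def2-SVP in the gas phase that comes to 8.8 kcal/mol. The whole step comes with a reaction energy of -37.4 kcal/mol in electronic energy between the separate, relaxed molecules of the two sides at B3LYP-D3(BJ)/def2-SVP in the gas phase.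

Next is PBE0-D3(BJ)/def2-SVP, which carries the same basis set as the optimisation. The saddle point now shows a barrier in electronic energy above the separated molecules at PBE0-D3(BJ)/def2-SVP//B3LYP-D3(BJ)/def2-SVP in the gas phase that comes to 5.1 kcal/mol. The whole step has a reaction energy of -45.4 kcal/mol in electronic energy between the separate, relaxed molecules of the two sides at PBE0-D3(BJ)/def2-SVP//B3LYP-D3(BJ)/def2-SVP in the gas phase. Set against B3LYP-D3(BJ)/def2-SVP, PBE0-D3(BJ)/def2-SVP//B3LYP-D3(BJ)/def2-SVP lowers the barrier, counted from the separated molecules, by 3.7 kcal/mol, both in electronic energy in the gas phase.

Third comes a level that changes functional and basis set at once. For the climb to the saddle point, this single point yields a barrier in electronic energy above the separated molecules at M06-2X/6-31G(d)//B3LYP-D3(BJ)/def2-SVP in the gas phase that comes to 7.8 kcal/mol. The step as a whole stands at a reaction energy of -42.9 kcal/mol in electronic energy between the separate, relaxed molecules of the two sides at M06-2X/6-31G(d)//B3LYP-D3(BJ)/def2-SVP in the gas phase. Set against B3LYP-D3(BJ)/def2-SVP, M06-2X/6-31G(d)//B3LYP-D3(BJ)/def2-SVP lowers the barrier, counted from the separated molecules, by 1.1 kcal/mol, both in electronic energy in the gas phase.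

Two levels remain, and their names open with the same letter. At the saddle point the first of them has a barrier in electronic energy above the separated molecules at ωB97X-D/6-311+G(d,p)//B3LYP-D3(BJ)/def2-SVP in the gas phase that comes to 9.3 kcal/mol. For the whole step it has a reaction energy of -37.9 kcal/mol in electronic energy between the separate, relaxed molecules of the two sides at ωB97X-D/6-311+G(d,p)//B3LYP-D3(BJ)/def2-SVP in the gas phase. Set against B3LYP-D3(BJ)/def2-SVP, ωB97X-D/6-311+G(d,p)//B3LYP-D3(BJ)/def2-SVP moves the barrier, counted from the separated molecules, by 0.4 kcal/mol, which counts as about the same, both in electronic energy in the gas phase.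

One level is left to take up. The saddle point there shows a barrier in electronic energy above the separated molecules at ωB97M-V/def2-TZVP//B3LYP-D3(BJ)/def2-SVP in the gas phase that comes to 9.2 kcal/mol. The whole step comes with a reaction energy of -38.7 kcal/mol in electronic energy between the separate, relaxed molecules of the two sides at ωB97M-V/def2-TZVP//B3LYP-D3(BJ)/def2-SVP in the gas phase. Set against B3LYP-D3(BJ)/def2-SVP, ωB97M-V/def2-TZVP//B3LYP-D3(BJ)/def2-SVP moves the barrier, counted from the separated molecules, by 0.4 kcal/mol, which counts as about the same, both in electronic energy in the gas phase.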